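`C/[N:3]=[N+:5](\C)[N-:6]C(=O)C(F)(F)F.c1coc([C:1]#[CH:2])c1`

Student: When these two molecules join, which bonds change, and how high is the barrier on the way?

Tutor: Start with the ring of five atoms in which the bonds change: N3, N5 and N6 come from one partner, C1 and C2 from the other. The reaction as drawn is `C/[N:3]=[N+:5](\C)[N-:6]C(=O)C(F)(F)F.c1coc([C:1]#[CH:2])c1>>C[N:3]1[N:5](C)[N:6](C(=O)C(F)(F)F)[C:1](c2ccco2)=[CH:2]1`. As drawn, from left to right, this step is a 1,3-dipolar cycloaddition of an azimine to an alkyne.

Take `C/[N:3]=[N+:5](\C)[N-:6]C(=O)C(F)(F)F`. Its chain of three nitrogens runs N3, N5, N6. N3 carries a methyl group and is double-bonded to N5. N5 carries a second methyl group and the formal positive charge. N6 carries the formal negative charge and the trifluoroacetyl group. The other partner, `[CH:2]#[C:1]c1ccco1`, has a carbon-carbon triple bond: C1 is attached to the furan ring, and C2 is the terminal carbon with its hydrogen.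

Now read across to `C[N:3]1[CH:2]=[C:1](c2ccco2)[N:6](C(=O)C(F)(F)F)[N:5]1C`. N3-C2 forms and N6-C1 forms, so two new bonds join the partners. N3-N5 drops to a single bond. C2-C1 drops to a double bond. The formal charges on N5 and N6 are gone, and the methyl groups, the trifluoroacetyl group and the furan ring stay on the atoms that carried them.

To walk the path, we need two conventions. Here the level is B3LYP-D3(BJ)/def2-SVP in the gas phase, energies are told in electronic energy and a barrier is measured from the complex of the two partners, save where something else is named. By bond order is meant the Wiberg bond order in the IAO basis.

Put your eye on N3 and C2, and on N6 and C1, in the calculation: 2% into the stretch of the path in which the bonds change, the electronic energy at B3LYP-D3(BJ)/def2-SVP in the gas phase stands at 7.1 kcal/mol above the complex of the two partners; N3-C2 is 2.48 Å long (bond order 0.08), N6-C1 is 2.75 Å long (0.04).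

Where does the transition state lie along this stretch? The transition state comes at 36% of the stretch of the path in which the bonds change.

How high is that barrier? The calculation gives a 13.5 kcal/mol barrier above the complex of the two partners, in electronic energy at B3LYP-D3(BJ)/def2-SVP in the gas phase. For the same saddle point there is also a 17.8 kcal/mol barrier above the complex of the two partners, in electronic energy at ωB97M-V/def2-TZVP//B3LYP-D3(BJ)/def2-SVP in the gas phase.

Is this transition state early or late? Early or late is judged here by the bond orders: on average the two forming bonds have come 28% of their way at the transition state (early under 40%, late over 60%), which makes it early; the place on the way, in per cent of the stretch, is a second measure. The path runs in one stage.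

And where do N3-C2 and N6-C1 stand towards the close of the stretch? 98% into the stretch of the path in which the bonds change, the electronic energy at B3LYP-D3(BJ)/def2-SVP in the gas phase stands at 31.2 kcal/mol below the complex of the two partners; N3-C2 is 1.41 Å long (bond order 1.13), N6-C1 is 1.58 Å long (0.88).

As computed, the path goes on beyond the point at 98% of that stretch: the energy there is still 20.9 kcal/mol above the minimum at the product end of the path. In the calculation the whole step comes to a -52.1 kcal/mol reaction energy between the minima at the two ends of the path, in electronic energy at B3LYP-D3(BJ)/def2-SVP in the gas phase.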